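`CC[CH:4]=[C:9]=O.CC(C)C=[C:3]=[O:8]`

What has to be made and what has to be broken at C4-C3, C9-O8, C4-C9 and C3-O8 in `CC[CH:4]=[C:9]=O.CC(C)C=[C:3]=[O:8]>>CC[C@@H:4]1[C:9](=O)[O:8]/[C:3]1=C/C(C)C`?

As drawn, from left to right, this step is a [2+2] cycloaddition of two ketenes to a 4-alkylidene beta-lactone (the diketene type).

Which molecules stand on the left? One ketene carries an ethyl group and a hydrogen on its end carbon, C4, and C9 is its central carbon. The other ketene has C3 as its central carbon and O8 as its oxygen, and its end carbon bears an isopropyl group and a hydrogen.

What stands on the right? One molecule, with a four-membered ring of three carbons and one oxygen.

Which bonds are new? C4-C3 forms between the end carbon of the ethyl ketene and the central carbon of the isopropyl ketene. C9-O8 forms between the central carbon of the ethyl ketene and the oxygen of the isopropyl ketene.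

Which bonds are gone? No atom loses its link to a neighbour as drawn. C4-C9 drops to a single bond, and C3-O8 drops to a single bond.

What sits at the reacting atoms on the right? C4 keeps the ethyl group and is a stereocentre, drawn with one configuration. C9 bears a carbonyl oxygen outside the ring. C3 bears a double bond outside the ring, to the carbon with the isopropyl group.

Energies, geometries and harmonic frequencies alike come from B3LYP-D3(BJ)/def2-SVP, gas phase; in this class two molecules become one; the two reaction energies told here are taken between the separate, relaxed molecules of the two sides, as the product side's energy less the reactant side's. This step has an electronic reaction energy of -32.1 kcal/mol; with zero-point energy it stands at -27.8 kcal/mol: a correction of +4.3 kcal/mol. Every vibration keeps some energy even at absolute zero, its zero-point energy; one molecule made from two has more vibrations than the two had together. Across all classes, over 22,029 computed steps in which two molecules become one (none larger than 28 non-hydrogen atoms), around a median of +4.5 kcal/mol, four in five of the corrections lie from +3.4 kcal/mol to +5.6 kcal/mol; for a step whose class is not counted, that gives: electronic reaction energy plus 4.5 kcal/mol, margin 1.1 kcal/mol. That margin comes from the classes counted, most of them cycloadditions, and holds less often outside them. In this one class 134 steps are counted: median correction +4.1 kcal/mol, four fifths of them between +3.8 kcal/mol and +4.7 kcal/mol; this step lies inside that range. The reaction energy with zero-point energy of a further step of this class is estimated by its electronic reaction energy plus 4.1 kcal/mol, the margin being 0.6 kcal/mol, as far as that range reaches from the median; such a margin covers the correction alone and says nothing of how accurate either reaction energy is. On this step, by the count of molecules alone, -32.1 kcal/mol plus 4.5 kcal/mol gives -27.6 kcal/mol, 0.2 kcal/mol from the computed -27.8 kcal/mol: inside the count's margin of 1.1 kcal/mol. Worked with the class's median, -32.1 kcal/mol plus 4.1 kcal/mol comes to -28.0 kcal/mol, 0.2 kcal/mol from the computed -27.8 kcal/mol, inside the class's margin of 0.6 kcal/mol; on this step neither rule is the closer.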